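`O=[C:3]([N:6]=[N+:8]=[N-:2])[c:5]1cccc(-c2ccoc2)c1`

Look at what sits around C3 in the reaction as drawn, `O=[C:3]([N:6]=[N+:8]=[N-:2])[c:5]1cccc(-c2ccoc2)c1>>[N:2]#[N:8].O=[C:3]=[N:6][c:5]1cccc(-c2ccoc2)c1`. You find three partners on that carbon: a doubly bonded oxygen, the ring carbon C5, and N6, the end of an azide chain that runs N6, N8, N2.

As drawn, from left to right, this step is a Curtius rearrangement.

What is the molecule on the left? It is an acyl azide, in which N8 carries a formal plus charge and N2 a formal minus charge. C5 belongs to a benzene ring, and one ring carbon separates C5 from the ring carbon that bears a furan, a five-membered ring with one oxygen.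

What stands on the right? You get two molecules. One is dinitrogen, built from N2 and N8. The other is an aryl isocyanate, in which C3 is bonded to oxygen and N6, and N6 carries the benzene ring through C5.

Which bond is new on the product side? C5-N6 forms. Which bonds are gone? C5-C3 breaks, and N6-N8 breaks. C5 leaves C3 and passes to N6, and N6 leaves N8.

What do you see at the atoms that remain partners? C3-N6 rises to a double bond, which gives C3 two double bonds, one to oxygen and one to N6. N8-N2 rises to a triple bond, and the drawing of the products carries neither of the formal charges of the azide chain.

All energies are electronic energies in the gas phase; both levels are run on one set of geometries, from B3LYP-D3(BJ)/def2-SVP; each reaction energy is taken between the separate, relaxed molecules of the two sides.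

At B3LYP/def2-SVP this step's reaction energy is -47.0 kcal/mol; at B3LYP-D3(BJ)/def2-SVP it is -43.9 kcal/mol: the reaction energy shifts by +3.1 kcal/mol.

Among the 224 steps counted for this class, the same change of level shifts the reaction energy by +3.2 kcal/mol in the median, by +2.4 kcal/mol to +3.8 kcal/mol in eight of ten; this step is among those counted and lies inside that span.

For a further step of this class, add 3.2 kcal/mol to its reaction energy at B3LYP/def2-SVP to estimate the one at B3LYP-D3(BJ)/def2-SVP, with a margin of 0.8 kcal/mol (how far that span reaches from its median); that margin is on the change of level alone.

Worked on this step, -47.0 kcal/mol plus 3.2 kcal/mol makes -43.8 kcal/mol, where B3LYP-D3(BJ)/def2-SVP gives -43.9 kcal/mol; the difference, 0.1 kcal/mol, is inside the margin. This step's reaction energy is better taken from ωB97M-V/def2-TZVP, which on the same geometries gives -52.9 kcal/mol.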